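What happens to the barrier when the methyl group on the aldehyde carbon is swapped for an isopropyl group?

Let us start with the drawings and leave the energies aside for now. The methyl member is `C1COC([CH2:7][OH:6])O1.C[CH:9]=[O:1]>>C1COC([CH:7]=[O:6])O1.C[CH2:9][OH:1]`, and the isopropyl member is `C1COC([CH2:7][OH:6])O1.CC(C)[CH:9]=[O:1]>>C1COC([CH:7]=[O:6])O1.CC(C)[CH2:9][OH:1]`. The alcohol `[OH:6][CH2:7]C1OCCO1` is common to both, and it carries a five-membered ring with two oxygens. That ring sits on C7, which also holds O6 and H7, and H6 sits on O6. The partner is `C[CH:9]=[O:1]` in one member and `CC(C)[CH:9]=[O:1]` in the other. Each partner has C9 doubly bonded to O1. Two bonds break, H7-C7 and O6-H6, and two form, H7-C9 and H6-O1. C7-O6 rises to a double bond, and C9-O1 drops to a single bond. The group that varies stands on C9 itself, the atom where the new bond H7-C9 forms.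

The forecaster reasoned that an isopropyl group would donate electrons more strongly than a methyl group. That should leave C9 the poorer electrophile in the isopropyl member. The forecaster pictured the branched group sitting close to the ring on C7 in the cyclic transition state. Any twist away from that arrangement should cost the cyclic array some stabilization. The forecaster expected the methyl member to have the lower barrier, and it guessed a gap of its own between the two.

The setting, unless another is named: electronic energy, ωB97M-V/def2-TZVP//B3LYP-D3(BJ)/def2-SVP, the gas phase, with a barrier measured from the separated molecules. On the direction of the effect, the blind forecast that the methyl member would have the lower barrier does not hold: the barrier in electronic energy above the separated molecules at ωB97M-V/def2-TZVP//B3LYP-D3(BJ)/def2-SVP in the gas phase for the isopropyl member, 30.7 kcal/mol, is lower than that for the methyl member, 32.0 kcal/mol. The blind forecast of 1.5 kcal/mol for the gap by which the methyl member would lie below the other, both barriers taken in electronic energy above the separated molecules at ωB97M-V/def2-TZVP//B3LYP-D3(BJ)/def2-SVP in the gas phase, came out 2.8 kcal/mol too large. Read from one member to the other, the barrier in electronic energy above the separated molecules at ωB97M-V/def2-TZVP//B3LYP-D3(BJ)/def2-SVP in the gas phase of the isopropyl member lies 1.3 kcal/mol below that of the methyl member.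

Now for the transition states themselves, one bond at a time. Bond orders are Wiberg bond orders in the IAO basis, at B3LYP-D3(BJ)/def2-SVP. The varied group stands on C9. The bonds to ask about next are H7-C9 and H7-C7, the pair that carries H7 across. H7-C7 and H7-C9 are about equally far along at the transition state of the methyl member, and H7-C7 and H7-C9 are about equally far along at the transition state of the isopropyl member.

Then comes the other hydrogen, H6, on its way from O6 to O1. At the transition state of the methyl member, H6-O1 and O6-H6 are about equally far along, and H6-O1 and O6-H6 are about equally far along at the transition state of the isopropyl member. Linking the two hydrogens' moves, at the transition state of the isopropyl member, O6-H6 and H7-C9 are about equally far along.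

Now set the members side by side: the two members are about the same in the mean share of their change in bond order that the four forming and breaking bonds have made, the share of its change in bond order that H7-C9 has made, the share of its change in bond order that H6-O1 has made, the share of its change in bond order that H7-C7 has made, the share of its change in bond order that O6-H6 has made and the synchronicity, all at the transition state. As for the place of the saddle point on the path, the transition state is central in both members.

And where does the step end? The reaction energy in electronic energy between the separate, relaxed molecules of the two sides at ωB97M-V/def2-TZVP//B3LYP-D3(BJ)/def2-SVP in the gas phase for the methyl member, 6.6 kcal/mol, and that for the isopropyl member, 6.3 kcal/mol, are about the same.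

Last, on the geometries' own energies, the barrier in electronic energy above the separated molecules at B3LYP-D3(BJ)/def2-SVP in the gas phase for the isopropyl member, 22.6 kcal/mol, is lower than that for the methyl member, 23.8 kcal/mol.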